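The question is what happens to the ring opening of a four-membered ring when the group next to its nitrogen is changed from propanoyl to 2-chlorophenyl.

Both reactants are four-membered rings. The 2-chlorophenyl member is drawn as `FC(F)(F)[C:1]1=[N:4][C@@H:5](c2ccccc2Cl)[CH2:7]1`, and the propanoyl member as `CCC(=O)[C@H:5]1[CH2:7][C:1](C(F)(F)F)=[N:4]1`. In each ring, C1 carries a trifluoromethyl group and is doubly bonded to N4; N4 is bonded to C5, C5 to the methylene carbon C7, and C7 back to C1. The group that varies sits directly on C5, one end of the bond that breaks. The propanoyl group is attached through its carbonyl carbon, and the 2-chlorophenyl group through a benzene ring carbon with chlorine on the neighbouring ring position. Nothing else differs between the two.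

The 2-chlorophenyl case is drawn as `FC(F)(F)[C:1]1=[N:4][C@@H:5](c2ccccc2Cl)[CH2:7]1>>FC(F)(F)[C:1](/[N:4]=[CH:5]/c1ccccc1Cl)=[CH2:7]`. C7-C5 breaks, N4-C5 rises to a double bond, C7-C1 rises to a double bond, and C1-N4 drops to a single bond. The propanoyl case has the same bond changes.

Two questions stand open. What does the change on C5 do to the barrier? And what do the two transition states look like, bond by bond?

Unless something else is named, an energy here is an electronic energy at ωB97M-V/def2-TZVP on geometries from B3LYP-D3(BJ)/def2-SVP in the gas phase, and a barrier is counted from the reactant at its lowest located minimum. In the calculation, from the propanoyl member to the 2-chlorophenyl member the barrier in electronic energy above the reactant at its lowest located minimum at ωB97M-V/def2-TZVP//B3LYP-D3(BJ)/def2-SVP in the gas phase goes down by 3.8 kcal/mol, from 35.5 kcal/mol to 31.7 kcal/mol.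

The group stands on C5. The bond to ask about next is C7-C5, the one that breaks. In the optimised structures, C7-C5 at the transition state of the propanoyl member, 2.11 Å, and that bond at the transition state of the 2-chlorophenyl member, 2.10 Å, are about the same. The propanoyl transition state is s-trans, with the oxygen of the carbonyl group on the side of its bond to C5 away from the forming double bond N4-C5.

How far has each step come at its saddle point? Bond orders are Wiberg bond orders in the IAO basis, at B3LYP-D3(BJ)/def2-SVP, and the transition state is central in both members.

Each step ends in an open-chain product, `C=C(/N=C/c1ccccc1Cl)C(F)(F)F` for the 2-chlorophenyl member and `C=C(/N=C/C(=O)CC)C(F)(F)F` for the propanoyl member. For these two ends, the reaction energy in electronic energy between the separate, relaxed molecules of the two sides at ωB97M-V/def2-TZVP//B3LYP-D3(BJ)/def2-SVP in the gas phase for the 2-chlorophenyl member, -5.3 kcal/mol, is lower than that for the propanoyl member, -4.0 kcal/mol.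

The geometry optimisation has barriers of its own to set beside those above: the barrier in electronic energy above the reactant at its lowest located minimum at B3LYP-D3(BJ)/def2-SVP in the gas phase for the propanoyl member, 31.7 kcal/mol, is higher than that for the 2-chlorophenyl member, 27.4 kcal/mol.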